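`CC(=O)[N-:1]/[N+:8](C)=[N:5]/C.C/[CH:6]=[CH:3]\C>>CC(=O)[N:1]1[N:8](C)[N:5](C)[C@@H:6](C)[C@H:3]1C`

`C/[N:5]=[N+:8](\C)[N-:1]C.C/[CH:6]=[CH:3]\C>>C[N:5]1[N:8](C)[N:1](C)[C@H:3](C)[C@@H:6]1C`

Read from left to right, both reactions drawn here are of one class: each is a 1,3-dipolar cycloaddition of an azimine to an alkene.

One group separates the two structures: the acetyl member carries an acetyl group on N1 of the azimine, and the methyl member carries a methyl group there. The rest of the two drawings is the same. The azimine is an open chain of three nitrogens, N1, N8 and N5. N1 bears the formal negative charge, the central N8 bears the formal positive charge and a methyl group, and N5 bears a methyl group and is drawn with a double bond to N8. The partner in both reactions is one alkene, with the double bond C6-C3 and a methyl group on each of these carbons, the two methyl groups drawn on the same side of the double bond. Two bonds form, N5-C6 and N1-C3, and no bond is drawn as breaking. N5-N8 drops to a single bond, and C6-C3 drops to a single bond. The changed group sits on N1, an end atom of the dipole and an atom that gains a bond. Each product is a saturated five-membered ring of N1, N8, N5, C6 and C3, free of formal charges, with a methyl group on each of N8, N5, C6 and C3.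

No lower barrier is named where the two lie within 1.0 kcal/mol; the numbers compared are electronic energies in the gas phase; the zero of both barriers is the separated molecules; each structure is the one optimised at B3LYP-D3(BJ)/def2-SVP, whatever the level of its energy.

At B3LYP-D3(BJ)/def2-SVP one finds a barrier of 8.2 kcal/mol for the acetyl member and of 23.6 kcal/mol for the methyl member: the two lie 15.4 kcal/mol apart, and the acetyl member has the lower barrier.

The acetyl member comes to a barrier of 14.6 kcal/mol at ωB97M-V/def2-TZVP, the methyl member to one of 29.2 kcal/mol; the gap is 14.6 kcal/mol, and the lower barrier is the acetyl member's.

Going from B3LYP-D3(BJ)/def2-SVP to ωB97M-V/def2-TZVP, the barrier of the acetyl member moves by +6.4 kcal/mol, that of the methyl member by +5.6 kcal/mol; the methyl member's barrier less the acetyl member's makes a gap of +15.4 kcal/mol before the change and of +14.6 kcal/mol after, a move of 0.8 kcal/mol.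

Taking the counted pairs of the class together, 189 pairs of 162 reactions, the median size of a barrier's move is 7.7 kcal/mol, that of a gap's move 0.8 kcal/mol; 1.4 kcal/mol or less holds for eight of ten gaps; counted over the 117 pairs whose gap is called at B3LYP-D3(BJ)/def2-SVP: the same order at ωB97M-V/def2-TZVP in 91, the other order in none, too close to call in 26; the count holds this pair too.

Where a further pair of the class comes in, carry the gap over from B3LYP-D3(BJ)/def2-SVP to ωB97M-V/def2-TZVP unchanged and allow 1.4 kcal/mol, which covers eight cases of ten; against a gap's 0.8 kcal/mol, a barrier's own median move is 7.7 kcal/mol: twice as much or more; these numbers are on the change of level alone, not on how true either level is.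

Here the gap moves by 0.8 kcal/mol and so lies within the 1.4 kcal/mol that eight of ten keep; the acetyl member has the lower barrier at B3LYP-D3(BJ)/def2-SVP and at ωB97M-V/def2-TZVP alike: the order holds.

How often such an estimate holds was counted on some computed cases of the class; for further cases it may hold less often.

Each member's transition state is the endo one; the exo paths are not compared here.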